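`Cl[C:8]#[N+:7][O-:3].CC[C:9](C(=O)OC)=[CH2:2]`

Five atoms carry everything at the saddle point: C2, C8, N7, O3 and C9 form a ring of reacting atoms there. I start from the two molecules. One is `Cl[C:8]#[N+:7][O-:3]`. It holds a chlorine on C8, a triple bond from C8 to N7, a positive formal charge on N7 and a negative one on O3. The other is `CC[C:9](C(=O)OC)=[CH2:2]`. Its methylene end is C2. Its other alkene carbon, C9, bears an ethyl group and a methyl ester group.

What must happen? I read it off the product, `CC[C@@:9]1(C(=O)OC)[O:3][N:7]=[C:8](Cl)[CH2:2]1`. C8-C2 forms. O3-C9 forms. That counts two new bonds. C8-N7 drops to a double bond. C2-C9 drops to a single bond. The chlorine stays on C8. The ethyl group and the ester group stay on C9, which is now a stereocentre bonded to O3. In the transition state, the ester carbonyl group is s-cis to the reacting C2-C9 double bond.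

Good. The step is clear. Now I need energies, and I fix the convention once: the level is B3LYP-D3(BJ)/def2-SVP in the gas phase and the energies are given in electronic energy, unless something else is named; a barrier is counted from the separated molecules. The saddle point and the minima on both sides were optimised there. Every other level is a single point on those structures.

How high is the barrier at the geometry's own level? The calculation finds a 1.0 kcal/mol barrier in electronic energy above the separated molecules at B3LYP-D3(BJ)/def2-SVP in the gas phase. And what does the ring closure release? The same level has a -52.5 kcal/mol reaction energy in electronic energy between the separate, relaxed molecules of the two sides at B3LYP-D3(BJ)/def2-SVP in the gas phase.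

Next question: what does another basis set say? I keep the name in front and exchange the basis set. The single points yield a 3.7 kcal/mol barrier in electronic energy above the separated molecules at B3LYP-D3(BJ)/def2-TZVP//B3LYP-D3(BJ)/def2-SVP in the gas phase. Against the starting level, in electronic energy in the gas phase, the change from B3LYP-D3(BJ)/def2-SVP to B3LYP-D3(BJ)/def2-TZVP//B3LYP-D3(BJ)/def2-SVP raises the barrier, counted from the separated molecules, by 2.8 kcal/mol. For the two sides, this level puts out a -48.7 kcal/mol reaction energy in electronic energy between the separate, relaxed molecules of the two sides at B3LYP-D3(BJ)/def2-TZVP//B3LYP-D3(BJ)/def2-SVP in the gas phase.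

Now the other way round. I return to the first basis set and exchange the other part of the name. What comes of the barrier? Computed here is a 1.7 kcal/mol barrier in electronic energy above the separated molecules at PBE0-D3(BJ)/def2-SVP//B3LYP-D3(BJ)/def2-SVP in the gas phase. The product side comes with a -59.0 kcal/mol reaction energy in electronic energy between the separate, relaxed molecules of the two sides at PBE0-D3(BJ)/def2-SVP//B3LYP-D3(BJ)/def2-SVP in the gas phase. One thing is left to state, the shift: in electronic energy in the gas phase, the change from B3LYP-D3(BJ)/def2-SVP to PBE0-D3(BJ)/def2-SVP//B3LYP-D3(BJ)/def2-SVP moves the barrier, counted from the separated molecules, by 0.8 kcal/mol, which counts as about the same. Outside that comparison, for steps of this kind the more reliable ωB97M-V/def2-TZVP puts the reaction energy about 12 kcal/mol lower than B3LYP-D3(BJ)/def2-TZVP does, which would make it about -61 kcal/mol for this step.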